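A: We begin at the reactant end of the path, with the whole reaction in view: `c1ccc(Oc2cc[c:3]([N+:2]#[C-:6])cc2)cc1>>c1ccc(Oc2cc[c:3]([C:6]#[N:2])cc2)cc1`.

B: Read me the left side.

A: Two benzene rings are joined through one oxygen atom. On one of the rings, the carbon opposite that oxygen is C3, and C3 carries N2. N2 has a formal positive charge and is triple-bonded to C6, which has a formal negative charge and nothing else attached.

B: And the right side?

A: The same two rings and the same oxygen atom are there. Now C3 carries C6, and N2 is the terminal atom. A triple bond still joins those two atoms, and neither has a formal charge.

B: As drawn, from left to right, this step is a rearrangement of an isocyanide to a nitrile.

A: Two bonds change: C3-C6 forms and C3-N2 breaks. The oxygen atom and the second ring stand the same way on both sides of the drawing.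

B: So one ring carbon has to trade one neighbour for another. What is open?

A: Three questions. How high does the path go? Where, along the stretch in which the bonds change, does the transition state lie? And do C3-C6 and C3-N2 change together or one after the other?

B: Settle the terms for the numbers.

A: What follows is electronic energy at B3LYP-D3(BJ)/def2-SVP in the gas phase wherever nothing else is named, with each barrier counted from the minimum at the reactant end of the path. Bond orders are Wiberg bond orders in the IAO basis.

B: Then take me into the stretch itself. What should I look at?

A: Look at C3 and its two distances, the one to C6 and the one to N2, each with its bond order beside it. 50% into the stretch of the path in which the bonds change, the electronic energy at B3LYP-D3(BJ)/def2-SVP in the gas phase stands at 39.3 kcal/mol above the minimum at the reactant end of the path; C3-C6 is 1.73 Å long (bond order 0.52), C3-N2 is 1.62 Å long (0.65).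

B: Now the top of the path. Where does it come?

A: The transition state comes at 65% of the stretch of the path in which the bonds change. Judged by how far the bond changes have come, the transition state is late.

B: How high is that top?

A: The calculation has a barrier in electronic energy above the minimum at the reactant end of the path at B3LYP-D3(BJ)/def2-SVP in the gas phase that comes to 41.6 kcal/mol. Next to it stands a barrier in electronic energy above the minimum at the reactant end of the path at ωB97M-V/def2-TZVP//B3LYP-D3(BJ)/def2-SVP in the gas phase that comes to 36.9 kcal/mol.

B: Now the order of the two bonds. Together, or one after the other?

A: Along the path the bonds change in one stage. Bond by bond, C3-C6 is half changed at 53% of the stretch of the path in which the bonds change, and C3-N2 is half changed at 57% of that stretch.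

B: Go on past the top. Which distances do I follow there?

A: Stay with the same two distances from C3, and read the bond orders beside them. 99% into the stretch of the path in which the bonds change, the electronic energy at B3LYP-D3(BJ)/def2-SVP in the gas phase stands at 20.7 kcal/mol above the minimum at the reactant end of the path; C3-C6 is 1.48 Å long (bond order 1.00), C3-N2 is 2.23 Å long (0.04). At 99% of that stretch the path is not yet at its end: the energy there lies 40.6 kcal/mol above the minimum at the product end of the path. The step has a reaction energy in electronic energy between the minima at the two ends of the path at B3LYP-D3(BJ)/def2-SVP in the gas phase that comes to -19.9 kcal/mol.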